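`FC(F)(F)[C:2]1=[C:8](c2cccc(Cl)c2)[CH2:4][C:7](=[O:9])[CH2:6]1`

On the board we have a five-membered ring with its ketone at C7, labelled as `FC(F)(F)[C:2]1=[C:8](c2cccc(Cl)c2)[CH2:4][C:7](=[O:9])[CH2:6]1`. C7 carries O9 and has a methylene carbon on each side, C4 and C6. Across the ring, C2 and C8 share the double bond. C2 bears the trifluoromethyl group and is also bonded to C6. C8 bears a phenyl ring with a chlorine atom at a meta position and is also bonded to C4. The step as drawn is `FC(F)(F)[C:2]1=[C:8](c2cccc(Cl)c2)[CH2:4][C:7](=[O:9])[CH2:6]1>>[O+:9]#[C-:7].FC(F)(F)[C:2]([C:8](c1cccc(Cl)c1)=[CH2:4])=[CH2:6]`.

Let us read the two sides against each other. C4-C7 and C6-C7 break, two bonds in all, and C7 departs with O9 as carbon monoxide, `[C-]#[O+]`. C4-C8 rises to a double bond, C2-C6 rises to a double bond, C7-O9 rises to a triple bond, and C8-C2 drops to a single bond. What remains of the ring is the open chain `C=C(C(=C)C(F)(F)F)c1cccc(Cl)c1`, with the trifluoromethyl group and the chlorophenyl group on its two inner carbons.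

The step drawn here, read from left to right, is a cheletropic loss of carbon monoxide from a cyclic ketone to a diene.

The saddle point and the minima on both sides are optimised at B3LYP-D3(BJ)/def2-SVP, and each other level we discuss is a single point on those structures. Two questions are open for us. How high does the saddle point stand above the ketone? And what does each change of level do to that number? The level is B3LYP-D3(BJ)/def2-SVP in the gas phase and the energies are given in electronic energy, unless something else is named; a barrier is counted from the reactant at its lowest located minimum.

We take the changes one at a time: the basis set with the functional held, then the functional with the basis set held, then both at once. For the basis set alone, in electronic energy in the gas phase, the change from B3LYP-D3(BJ)/def2-SVP to B3LYP-D3(BJ)/def2-TZVP//B3LYP-D3(BJ)/def2-SVP lowers the barrier, counted from the reactant at its lowest located minimum, by 3.7 kcal/mol. For the functional alone, in electronic energy in the gas phase, the change from B3LYP-D3(BJ)/def2-SVP to PBE0-D3(BJ)/def2-SVP//B3LYP-D3(BJ)/def2-SVP raises the barrier, counted from the reactant at its lowest located minimum, by 7.1 kcal/mol. For both changes at once, in electronic energy in the gas phase, the change from B3LYP-D3(BJ)/def2-SVP to PBE0-D3(BJ)/def2-TZVP//B3LYP-D3(BJ)/def2-SVP raises the barrier, counted from the reactant at its lowest located minimum, by 3.4 kcal/mol.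

Now we can write the heights themselves on the board in that same order: keeping the structures of the saddle point and of the minima on both sides as B3LYP-D3(BJ)/def2-SVP gave them, the barrier in electronic energy above the reactant at its lowest located minimum in the gas phase is 55.2 kcal/mol at B3LYP-D3(BJ)/def2-SVP, 51.6 kcal/mol at B3LYP-D3(BJ)/def2-TZVP, 62.3 kcal/mol at PBE0-D3(BJ)/def2-SVP and 58.6 kcal/mol at PBE0-D3(BJ)/def2-TZVP.

What about the other end of the step? We set carbon monoxide and the open chain against the ketone, again level by level. We open with a reaction energy in electronic energy between the separate, relaxed molecules of the two sides at B3LYP-D3(BJ)/def2-SVP in the gas phase that comes to 32.1 kcal/mol. Beside it stands a reaction energy in electronic energy between the separate, relaxed molecules of the two sides at B3LYP-D3(BJ)/def2-TZVP//B3LYP-D3(BJ)/def2-SVP in the gas phase that comes to 25.1 kcal/mol. Next comes a reaction energy in electronic energy between the separate, relaxed molecules of the two sides at PBE0-D3(BJ)/def2-SVP//B3LYP-D3(BJ)/def2-SVP in the gas phase that comes to 42.3 kcal/mol. The fourth line on the board carries a reaction energy in electronic energy between the separate, relaxed molecules of the two sides at PBE0-D3(BJ)/def2-TZVP//B3LYP-D3(BJ)/def2-SVP in the gas phase that comes to 36.2 kcal/mol.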